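`C[C@H:2]1[CH:7]=[C:3](c2ccccn2)[CH2:9][N:5]=[N:6]1`

Which bonds go when this ring gives up its two nitrogen atoms, and what is left behind?

Start from the groups in the drawing, a methyl group on C2 and a pyridine ring on C3, next to the reacting C9: `C[C@H:2]1[CH:7]=[C:3](c2ccccn2)[CH2:9][N:5]=[N:6]1>>C/[CH:2]=[CH:7]/[C:3](c1ccccn1)=[CH2:9].[N:5]#[N:6]`. The step drawn here, read from left to right, is a retro-Diels-Alder loss of dinitrogen from a 3,6-dihydropyridazine to a diene. The reactant, `C[C@H:2]1[CH:7]=[C:3](c2ccccn2)[CH2:9][N:5]=[N:6]1`, is a six-membered ring with two adjacent nitrogen atoms joined by a double bond. In it C2 is a stereocentre, bonded to N6 and to C7. C9 is a methylene carbon between N5 and C3. C7 bears one hydrogen and is double-bonded to C3, whose pyridine ring is attached through the carbon beside the pyridine nitrogen. On the product side stand two separate molecules: the open-chain diene `[CH2:9]=[C:3](/[CH:7]=[CH:2]/C)c1ccccn1` and dinitrogen, `[N:5]#[N:6]`. Two bonds break: C2-N6 and C9-N5. C2-C7 rises to a double bond, drawn trans, with the methyl group on C2 opposite C3 on C7. C3-C9 rises to a double bond, which ends the diene in a methylene group. C7-C3 drops to a single bond between the two new double bonds. N5-N6 rises to a triple bond. The stereocentre at C2 is gone in the diene.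

The energies are electronic, in the gas phase; one set of geometries, optimised at B3LYP-D3(BJ)/def2-SVP, serves both levels; by reaction energy is meant the difference between the separate, relaxed molecules of the two sides. This step's reaction energy reads -27.3 kcal/mol at B3LYP-D3(BJ)/def2-SVP and -33.0 kcal/mol at ωB97M-V/def2-TZVP; the shift is -5.7 kcal/mol. In this class, with 345 steps counted, the median shift is -5.0 kcal/mol, with eight of ten between -6.5 kcal/mol and -3.4 kcal/mol; this step is among those counted and lies inside that span. For a further step in this class, the class's rule gives that step's reaction energy at ωB97M-V/def2-TZVP as the one at B3LYP-D3(BJ)/def2-SVP less 5.0 kcal/mol; 1.6 kcal/mol is the margin, that span's farthest reach from its median; such a margin covers the move from one level to the other and says nothing of the error left at the second. Applied to this step, the rule turns -27.3 kcal/mol into -32.3 kcal/mol (less 5.0 kcal/mol); the value computed at ωB97M-V/def2-TZVP is -33.0 kcal/mol, a gap of 0.7 kcal/mol, inside the margin.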